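I start with the drawing: `[Pd:1](<-[P:3](C1CCCCC1)(C1CCCCC1)c1c(cccc1)-c1c(cccc1OC)OC)([Cl:2])[C@@H:4]([CH2:5]c1c2c(cc(Br)c1)C(=O)C(N2CCCCCl)=O)C(OC)=O>>[PdH:1]<-1([Cl:2])(<-[CH:5](=[CH:4]1C(OC)=O)c1cc(Br)cc2c1N(CCCCCl)C(=O)C2=O)<-[P:3](C1CCCCC1)(c1c(-c2c(OC)cccc2OC)cccc1)C1CCCCC1`

The origin of energies and structures is OrbMol v2, a neural network potential.

I begin at the far end, at the chlorine of a butyl chain. I follow that chain to a ring nitrogen. This nitrogen is part of a lactam ring, with a ketone beside the amide carbonyl, and the ring is fused to a benzene ring. Bromine sits on the benzene ring, opposite the carbon bearing the nitrogen. On the carbon next to that nitrogen-bearing carbon I find C5. C5 carries H5 and a second hydrogen. C5 is bonded to C4. C4 carries a methyl ester and a hydrogen, and it is bonded to Pd1. That brings me to the metal.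

The step is the loss of a beta hydrogen from a palladium alkyl to the metal. The ligands on Pd1 at the start include a dimethoxybiphenylyl dicyclohexylphosphine and chloride. By the drawing, Pd1-H5 forms, and C5-H5 breaks; C5 joins Pd1 as part of the bound alkene.

The drawing leaves me with questions. Does anything touch the metal at the start beyond the drawn bonds? At the start H5 and C5 are held by Pd1 in an agostic contact that is not drawn. What stands across the metal from what? At the start C4 stands across Pd1 from P3, at the end the former H5 from Cl2, and no rearranged form was calculated. How do the groups lie on the new alkene? The bound alkene ends with its two groups on one side of the double bond.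

I take the moving hydrogen first. C5-H5 is 1.21 Å at the outset and 1.67 Å at the top. Pd1-H5 is 1.55 Å at the top and 1.52 Å at the finish.

Next I take the carbon frame. Pd1-C5 moves from 2.28 Å at the outset to 2.23 Å at the top. Pd1-C4 runs from 2.04 Å through 2.14 Å at the top to 2.24 Å. At the outset C4-C5 is 1.49 Å, at the top 1.41 Å, at the finish 1.37 Å.

Then I check the ligands. Pd1-Cl2 moves from 2.32 Å at the outset to 2.37 Å at the top and to 2.41 Å at the finish. Pd1-P3 runs from 2.35 Å at the outset to 2.31 Å at the top and to 2.27 Å at the finish.

OrbMol v2 was fitted to ωB97M-V/def2-TZVPD; a small network taught at that level on similar steps corrected its electronic energies.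

Now I turn to the energies.

Gas-phase electronic energy is meant, measured from the first minimum.

I read off a barrier that comes to 4.4 kcal/mol.

The barrier comes from a single initial conformer.

The end lies 2.0 kcal/mol above the start. One barrier of the step, forward or back, is near the error of the method. The electronic energies contain no zero-point energy, and a hydrogen moves in this step.

The earlier and later steps of the cycle were not computed.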